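At the reactant end of the path, every bond is still as drawn in the two starting molecules. The whole step reads `C[N+:4](=[CH2:8])[N-:5]C(=O)C(F)(F)F.C[C:9]#[C:1]CO>>C[N:4]1[CH2:8][C:9](C)=[C:1](CO)[N:5]1C(=O)C(F)(F)F`. As drawn, from left to right, this step is a 1,3-dipolar cycloaddition of an azomethine imine to an alkyne.

As someone who makes molecules, I start with what the drawing tells me. In the azomethine imine, `C[N+:4](=[CH2:8])[N-:5]C(=O)C(F)(F)F`, the positively charged N4 carries a methyl group and is joined by a double bond to the methylene end, C8. N4 is also bonded to N5, which has the formal negative charge and carries the trifluoroacetyl group. In the alkyne, `C[C:9]#[C:1]CO`, C9 bears a methyl group and C1 bears a hydroxymethyl group.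

The product is `C[N:4]1[CH2:8][C:9](C)=[C:1](CO)[N:5]1C(=O)C(F)(F)F`. It contains a five-membered ring with its two nitrogens bonded to each other. Comparing the two sides of the drawing tells me what has to change. Two bonds form: C8-C9 and N5-C1. C8-N4 drops to a single bond, and C9-C1 goes from a triple to a double bond. The trifluoroacetyl and hydroxymethyl groups appear unchanged on both sides, and the methyl groups do too.

The drawing gives no heights and no order of events, and for those I turn to the calculation. The setting, unless another is named: electronic energy, B3LYP-D3(BJ)/def2-SVP, the gas phase, with a barrier measured from the complex of the two partners. The bond orders are of Wiberg's kind, in the IAO basis and the charges are IAO charges.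

Start with the two pairs of atoms that have to join, C8 with C9 and N5 with C1. Once 1% of the stretch of the path in which the bonds change lies behind, the electronic energy at B3LYP-D3(BJ)/def2-SVP in the gas phase has come to 10.4 kcal/mol above the complex of the two partners; C8-C9 measures 2.55 Å (bond order 0.08), N5-C1 measures 2.80 Å (0.03).

Where does the transition state lie? The transition state lies at 25% of the stretch of the path in which the bonds change.

How high is the climb to it? The calculation puts it at a barrier of 18.7 kcal/mol at B3LYP-D3(BJ)/def2-SVP in the gas phase, in electronic energy, above the complex of the two partners. Beside it stands a barrier of 20.3 kcal/mol at ωB97M-V/def2-TZVP//B3LYP-D3(BJ)/def2-SVP in the gas phase, in electronic energy, above the complex of the two partners.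

Is this transition state early or late? Early or late is judged here by the bond orders: on average the two forming bonds have come 30% of their way at the transition state (early under 40%, late over 60%), which makes it early; the place on the way, in per cent of the stretch, is a second measure.

Which of the two new bonds has come further at the transition state? At the transition state, C8-C9 is further along than N5-C1.

Do the two new bonds change together, or one after the other? Along the path C8-C9 changes before N5-C1. In numbers, C8-C9 has made half of its change by 27% of the stretch of the path in which the bonds change, and N5-C1 has made half of its change by 55% of that stretch. The path has a single stage.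

Now look again at C8 with C9 and N5 with C1. Once 97% of the stretch of the path in which the bonds change lies behind, the electronic energy at B3LYP-D3(BJ)/def2-SVP in the gas phase has come to 26.1 kcal/mol below the complex of the two partners; C8-C9 measures 1.52 Å (bond order 0.99), N5-C1 measures 1.49 Å (0.92).

From the point at 97% of that stretch the energy has 11.4 kcal/mol yet to fall to the minimum at the product end of the path. For the whole step, the calculation arrives at a reaction energy of -37.5 kcal/mol at B3LYP-D3(BJ)/def2-SVP in the gas phase, in electronic energy, between the minima at the two ends of the path.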